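`CO[C:4](=[CH2:7])[O:2][CH2:9]/[CH:5]=[CH:3]/NC(C)=O`

Six atoms carry every change in this step: C7, C4, O2, C9, C5 and C3. In the reactant `CO[C:4](=[CH2:7])[O:2][CH2:9]/[CH:5]=[CH:3]/NC(C)=O` they stand in an open chain. C7 is a terminal methylene carbon joined by a double bond to C4, which also bears a methoxy group. O2 links C4 to the methylene carbon C9, and C9 is joined to C5, which is doubly bonded to C3, the carbon that holds the acetamide nitrogen.

What has to happen to reach `CO[C:4]([CH2:7][C@H:3](NC(C)=O)[CH:5]=[CH2:9])=[O:2]`? C7-C3 forms and O2-C9 breaks. C4-O2 rises to a double bond, which gives the methyl ester, and C9-C5 rises to a double bond, which gives the vinyl group. C7-C4 drops to a single bond, and C5-C3 drops to a single bond, leaving C3 as a stereocentre with four different neighbours.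

What shape do the reacting atoms take at the saddle point? There they form a ring of six atoms, and the optimised structure has this ring as a boat. The saddle point and the minima on both sides were optimised at B3LYP-D3(BJ)/def2-SVP in the gas phase.

How high does the saddle point lie at the level of its own geometry? For what follows, energies are given in electronic energy at B3LYP-D3(BJ)/def2-SVP in the gas phase, unless something else is named, and a barrier is counted from the reactant at its lowest located minimum. The calculation gives a barrier in electronic energy above the reactant at its lowest located minimum at B3LYP-D3(BJ)/def2-SVP in the gas phase that comes to 20.0 kcal/mol. Between the two sides it finds a -32.1 kcal/mol reaction energy in electronic energy between the separate, relaxed molecules of the two sides at B3LYP-D3(BJ)/def2-SVP in the gas phase.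

What does each further level make of the same step? Each one is a single point on every one of these optimised structures. For the level closest in name, going from B3LYP-D3(BJ)/def2-SVP to B3LYP/6-31G(d)//B3LYP-D3(BJ)/def2-SVP, in electronic energy in the gas phase, raises the barrier, counted from the reactant at its lowest located minimum, by 1.4 kcal/mol.

Next in line, with the basis set of the geometries kept, going from B3LYP-D3(BJ)/def2-SVP to PBE0-D3(BJ)/def2-SVP//B3LYP-D3(BJ)/def2-SVP, in electronic energy in the gas phase, raises the barrier, counted from the reactant at its lowest located minimum, by 3.3 kcal/mol.

Two levels then share a name and differ in basis set. For the one, going from B3LYP-D3(BJ)/def2-SVP to M06-2X/6-31G(d)//B3LYP-D3(BJ)/def2-SVP, in electronic energy in the gas phase, raises the barrier, counted from the reactant at its lowest located minimum, by 7.1 kcal/mol. For the other, going from B3LYP-D3(BJ)/def2-SVP to M06-2X/6-311+G(d,p)//B3LYP-D3(BJ)/def2-SVP, in electronic energy in the gas phase, raises the barrier, counted from the reactant at its lowest located minimum, by 6.0 kcal/mol.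

One level remains, and for it going from B3LYP-D3(BJ)/def2-SVP to ωB97M-V/def2-TZVP//B3LYP-D3(BJ)/def2-SVP, in electronic energy in the gas phase, raises the barrier, counted from the reactant at its lowest located minimum, by 5.2 kcal/mol.

Which barriers stand side by side, then, for this one saddle point? Set out level by level, with the saddle point and the minima on both sides kept as optimised at B3LYP-D3(BJ)/def2-SVP, the barrier in electronic energy above the reactant at its lowest located minimum in the gas phase comes to 20.0 kcal/mol at B3LYP-D3(BJ)/def2-SVP, 21.4 kcal/mol at B3LYP/6-31G(d), 26.0 kcal/mol at M06-2X/6-311+G(d,p), 27.1 kcal/mol at M06-2X/6-31G(d), 23.3 kcal/mol at PBE0-D3(BJ)/def2-SVP and 25.2 kcal/mol at ωB97M-V/def2-TZVP.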